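`C[c:8]1[n:10][n:6][cH:5][n:4][n:11]1.C[C:3]#[C:9]CO`

I start with what is drawn. C8 carries a methyl group. C5 carries a hydrogen. Both are ring carbons of `Cc1nncnn1`, a six-membered ring whose other four atoms are nitrogens. C3 and C9 are the two carbons of the triple bond in `C[C:3]#[C:9]CO`. C3 carries a methyl group. C9 carries a hydroxymethyl group.

I write the step down before anything else: `C[c:8]1[n:10][n:6][cH:5][n:4][n:11]1.C[C:3]#[C:9]CO>>C[C@:8]12[N:10]=[N:6][C@H:5]([N:4]=[N:11]1)[C:9](CO)=[C:3]2C`

As drawn, from left to right, this step is a Diels-Alder reaction of an azine with an alkyne.

Now I read the bonds. Two bonds form: C8-C3 and C5-C9. C3-C9 is triple on the left and double on the right. N10-N6 rises to a double bond. N11-N4 rises to a double bond. That much is fixed by the drawing.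

What should happen next? The forecaster reasoned that the four nitrogens would make the ring strongly electron-poor. The forecaster argued that the methyl group on C3 and the hydroxymethyl group on C9 should lower the barrier slightly. The forecaster reasoned that C5 would be the more electrophilic end of the ring. The forecaster expected C5-C9 to change before C8-C3. The forecaster judged that a strongly exothermic step should have an early transition state. The forecaster expected a single transition state along the path, so it judged that the path would run in one stage.

I commit to reading the path now. Energies are given in electronic energy at B3LYP-D3(BJ)/def2-SVP in the gas phase and a barrier is counted from the complex of the two partners, unless something else is named. I also fix my terms: the bond orders are of Wiberg's kind, in the IAO basis.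

I watch C8-C3 and C5-C9. 24% of the way along the stretch of the path in which the bonds change, the electronic energy at B3LYP-D3(BJ)/def2-SVP in the gas phase lies 19.8 kcal/mol above the complex of the two partners; C8-C3 measures 2.54 Å (bond order 0.12), C5-C9 measures 2.31 Å (0.17).

Where does the transition state lie? The transition state comes at 41% of the stretch of the path in which the bonds change. Concerning location, the blind forecast that the transition state would be early holds: at the transition state the two forming bonds stand, on average, at 30% of their change in bond order; under 40% counts as early and over 60% as late, so it is early; the per cent of the stretch measures something else, the place on the way.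

How high is the climb? The calculation finds a barrier that comes to 24.5 kcal/mol in electronic energy above the complex of the two partners at ωB97M-V/def2-TZVP//B3LYP-D3(BJ)/def2-SVP in the gas phase. The path's own energies give a barrier that comes to 22.5 kcal/mol in electronic energy above the complex of the two partners at B3LYP-D3(BJ)/def2-SVP in the gas phase. The blind forecast of 19.0 kcal/mol for the barrier in electronic energy above the complex of the two partners at B3LYP-D3(BJ)/def2-SVP in the gas phase came out 3.5 kcal/mol too low.

Do C8-C3 and C5-C9 change together, or one after the other? C5-C9 is half changed at 52% of the stretch of the path in which the bonds change. C8-C3 is half changed at 60% of that stretch. As to the sequence, the blind forecast that C5-C9 would change before C8-C3 along the path has the numbers leaning in its favour: they put C5-C9 ahead, though not by enough on every measure for a firm call.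

The forecast that the path would run in one stage holds: the path has a single stage.

I go back to C8-C3 and C5-C9 once more. 99% of the way along the stretch of the path in which the bonds change, the electronic energy at B3LYP-D3(BJ)/def2-SVP in the gas phase lies 19.9 kcal/mol below the complex of the two partners; C8-C3 measures 1.59 Å (bond order 0.94), C5-C9 measures 1.53 Å (0.97).

The point at 99% of that stretch is not the path's end: its energy stands 10.6 kcal/mol above the minimum at the product end of the path. The step has a -30.5 kcal/mol reaction energy in electronic energy between the minima at the two ends of the path at B3LYP-D3(BJ)/def2-SVP in the gas phase.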